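`C/[C:6](O)=[CH:8]/[C:4](=[O:1])[O:2]N`

Methyl and hydroxyl groups sit on C6 in the step `C/[C:6](O)=[CH:8]/[C:4](=[O:1])[O:2]N>>C[C:6](O)([O:2]N)[CH:8]=[C:4]=[O:1]`, one hydrogen sits on C8, and C4 bears the carbonyl oxygen O1 and the oxygen O2, which carries an amino group. This step is classed by the bonds that change in it: a carbon-oxygen bond forms, a carbon-oxygen bond breaks, a carbon-carbon single bond becomes a double bond and a carbon-carbon double bond becomes a single bond; the other members are steps that start from one molecule, taken from two public data sets and computed anew, that share this pattern. For the class it counts which bonds change and which of them share an atom, nothing else in the molecule; no member has more than 10 non-hydrogen atoms. The reactant is an open-chain enol and, at C4, an ester of hydroxylamine. The oxygen O2 with its amino group migrates from C4 to C6, across C8. The C4-O2 bond breaks and the new C6-O2 bond forms; C6-C8 drops to a single bond and C4-C8 rises to a double bond. At the saddle point the four atoms C4, C8, C6 and O2 form a ring, with O1 outside it. The product is a ketene, new in two respects: C6 is now a saturated carbon that bears the methyl group, the hydroxyl group, the aminooxy group and C8, and C4 bears only C8 and O1, each through a double bond. Geometries from B3LYP-D3(BJ)/def2-SVP; on them electronic energies in the gas phase, barriers from the minimum at the reactant end of the path. At M06-2X/def2-TZVP this step's barrier is 55.5 kcal/mol, at ωB97M-V/def2-TZVP 52.6 kcal/mol: a move by -2.9 kcal/mol. Eight of ten of the 302 steps of its class computed alike show a move between -4.7 kcal/mol and -2.9 kcal/mol, with a median of -3.6 kcal/mol: this step lies at the upper edge of that span. Take the barrier at M06-2X/def2-TZVP of a next step computed alike and add the median of its class; the barrier at ωB97M-V/def2-TZVP should lie within 1.1 kcal/mol of that: eight of ten or more of the counted steps lay inside. Left as it stands, this step's 55.5 kcal/mol at M06-2X/def2-TZVP lies 2.9 kcal/mol from its barrier at ωB97M-V/def2-TZVP; the class's median added gives a sum of 51.9 kcal/mol, 0.7 kcal/mol away: within the allowance. This step belongs to the 302 steps counted.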